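Start with what sits around the reacting atoms. The small partner `[CH2:9]=[O+:6][O-:2]` is a methylene end, C9, joined to O6, which carries the terminal O2. The ring partner `CO[C:5]1=[CH:4]CCCC1=O` is a six-membered ring with the C5-C4 double bond in it. C5 bears a methoxy group and stands next to the ketone carbon, while C4 bears one hydrogen and continues into the chain of ring methylenes. In the product `CO[C@:5]12[CH2:9][O:6][O:2][C@H:4]1CCCC2=O` the bond C9-C5 forms and the bond O2-C4 forms. C5-C4 drops to a single bond, and C9-O6 drops to a single bond. A five-membered ring with two neighbouring oxygens is now fused to the old carbocycle.

From the structures alone, the forecaster reasoned that the methoxy group pushes electron density toward C4 while the ketone pulls it from C5. It reasoned that the small partner can react at either end in either sense, so the pairing of ends should be a good one and should keep the barrier low. Against this, the forecaster argued that C5 becomes a carbon with four non-hydrogen neighbours, so the approach would be hampered and the barrier should sit somewhat above that of a plain alkene. For the reaction energy, the forecaster expected a strong release from trading a pi bond and a high-energy dipole for two sigma bonds. It thought that the lost conjugation of the enone and the fused new ring would trim this release.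

Now to the computed energies of the exo saddle point. As a convention, energies are given in electronic energy at ωB97M-V/def2-TZVP//B3LYP-D3(BJ)/def2-SVP in the gas phase, unless something else is named, and a barrier is counted from the separated molecules. For the approach of the free partners the calculation finds a -2.9 kcal/mol barrier in electronic energy above the separated molecules at ωB97M-V/def2-TZVP//B3LYP-D3(BJ)/def2-SVP in the gas phase. On the height of the barrier, the blind forecast of 9.0 kcal/mol for the barrier in electronic energy above the separated molecules at ωB97M-V/def2-TZVP//B3LYP-D3(BJ)/def2-SVP in the gas phase was 11.9 kcal/mol too high. The whole step comes out with a reaction energy of -65.3 kcal/mol in electronic energy between the separate, relaxed molecules of the two sides at ωB97M-V/def2-TZVP//B3LYP-D3(BJ)/def2-SVP in the gas phase. The blind forecast of -46.0 kcal/mol for the reaction energy in electronic energy between the separate, relaxed molecules of the two sides at ωB97M-V/def2-TZVP//B3LYP-D3(BJ)/def2-SVP in the gas phase was 19.3 kcal/mol too high.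

There is a second place from which to start the count. The same saddle point then stands as a 5.4 kcal/mol barrier in electronic energy above the complex of the two partners at ωB97M-V/def2-TZVP//B3LYP-D3(BJ)/def2-SVP in the gas phase. At the level of the geometries, counted from the complex of the two partners the barrier in electronic energy at B3LYP-D3(BJ)/def2-SVP in the gas phase is 10.3 kcal/mol higher than counted from the separated molecules. Keep basis-set superposition in mind: with a double-zeta basis, partners that sit close use each other's basis functions, so the complex and the saddle point both come out a few kcal/mol too low relative to the separated molecules.

Next, the method is varied: keeping the structures of the saddle point and of the minima on both sides as B3LYP-D3(BJ)/def2-SVP gave them, the barrier in electronic energy above the separated molecules in the gas phase is -6.8 kcal/mol at B3LYP-D3(BJ)/def2-SVP, 1.1 kcal/mol at B3LYP/6-31G(d), -2.8 kcal/mol at B3LYP-D3(BJ)/def2-TZVP and -2.9 kcal/mol at ωB97M-V/def2-TZVP. Against the geometry's own level, going from B3LYP-D3(BJ)/def2-SVP to B3LYP/6-31G(d)//B3LYP-D3(BJ)/def2-SVP, in electronic energy in the gas phase, raises the barrier, counted from the separated molecules, by 7.9 kcal/mol. With the other basis, going from B3LYP-D3(BJ)/def2-SVP to B3LYP-D3(BJ)/def2-TZVP//B3LYP-D3(BJ)/def2-SVP, in electronic energy in the gas phase, raises the barrier, counted from the separated molecules, by 4.0 kcal/mol.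

What remains is the surrounding medium. For the polar choice, going from the gas phase to a conductor-like polarizable continuum model of acetonitrile at B3LYP-D3(BJ)/def2-SVP, in electronic energy, raises the barrier, counted from the separated molecules, by 3.9 kcal/mol, and going from the gas phase to the SMD (solvation model based on density) continuum model of acetonitrile at B3LYP-D3(BJ)/def2-SVP, in electronic energy, raises the barrier, counted from the separated molecules, by 3.3 kcal/mol. For the other solvent, going from the gas phase to a conductor-like polarizable continuum model of toluene at B3LYP-D3(BJ)/def2-SVP, in electronic energy, raises the barrier, counted from the separated molecules, by 1.9 kcal/mol, and going from the gas phase to the SMD (solvation model based on density) continuum model of toluene at B3LYP-D3(BJ)/def2-SVP, in electronic energy, raises the barrier, counted from the separated molecules, by 1.8 kcal/mol.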